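Reading the groups off the drawing, the step is `C[S:5][O:6][CH2:3][C:7]#[C:9]c1ccccc1Cl>>C[S@@:5](=[O:6])[C:9](c1ccccc1Cl)=[C:7]=[CH2:3]`. On the left, S5 carries a methyl group and a single bond to O6, and O6 is bonded to the methylene carbon C3. The left side is a sulfenate ester. C3 stands on the alkyne at C7. The other alkyne carbon, C9, bears the aryl ring, a benzene ring with a chlorine on the carbon next to the point of attachment. On the right, S5 has three bonded neighbours: the methyl group, O6 through a double bond, and C9. The product is a sulfoxide, drawn with a defined configuration at S5. C9 still holds the aryl ring, and C9, C7 and C3 make up an allene with C3 as its methylene end.

Now the bookkeeping. Nothing enters and nothing leaves: reactant and product are isomers, one molecule on each side. S5 and C9 are unbonded on the left, with O6, C3 and C7 standing between them along the chain. C9-S5 forms. C3-O6 breaks. O6-S5 rises to a double bond and C7-C3 rises to a double bond, while C9-C7 is a triple bond on the left and a double bond on the right. The methyl group stays on S5 and the aryl ring stays on C9 through the whole step. All five changes sit on one chain of atoms, running S5, O6, C3, C7, C9, and the new bond joins the two ends of that chain. At the saddle point these reacting atoms form a ring of five atoms. How high is the climb to that ring?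

No structure was relaxed in a solvent: each number there rests on single points at the gas-phase geometries and is set against the gas phase; energies are electronic, at B3LYP-D3(BJ)/def2-SVP, the barrier counted from the minimum at the reactant end of the path; 0.5 kcal/mol or less counts as about the same. The calculation finds a barrier of 22.7 kcal/mol in the gas phase. In the conductor-like model acetonitrile lowers the barrier by 0.3 kcal/mol and toluene lowers it by 0.2 kcal/mol: both count as about the same as in the gas phase. In SMD acetonitrile raises the barrier by 0.2 kcal/mol and toluene raises it by 0.3 kcal/mol: both count as about the same as in the gas phase. Which of the two continuum models is used, the conductor-like one or SMD, moves the barrier by no more than 0.5 kcal/mol for either solvent. By charge is meant the IAO charge. The labelled atoms are, as drawn, the sulfur S5, its oxygen O6, the methylene carbon C3 and the two alkyne carbons C7 and C9; at them C9-S5 forms, C3-O6 breaks, O6-S5 and C7-C3 each rise to a double bond, and C9-C7 is triple in the reactant and double in the product. At the transition state the labelled atoms bear 0.73 e more charge, signs aside, than at the reactant end of the path. In every 100 steps computed alike whose labelled atoms bear over 0.10 e more charge, signs aside, at the transition state, acetonitrile in the conductor-like model lowers the barrier in 64, raises it in 16 and leaves it about the same in 20: this step belongs to the 20 with about the same barrier; in SMD acetonitrile leaves this step's barrier about the same.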